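`[CH2:6]=[S+:8][O-:9].FC(F)(F)[C:2]#[CH:1]`

Both members start from `[CH2:6]=[S+:8][O-:9]`, a chain of methylene carbon C6, sulfur S8 and oxygen O9, and each adds this chain across a terminal alkyne. C6 and O9 are the ends of the chain. The new bonds are C6-C2 and O9-C1, and the ring of the drawn product has five atoms. C2 is the alkyne carbon that bears the varied group, while C1 bears hydrogen. In `[CH:1]#[C:2]C(F)(F)F` the group on C2 is trifluoromethyl, and in `C#Cc1c(F)c(F)c(F)c(F)c1F` it is pentafluorophenyl. The change therefore sits directly on an atom that gains a bond.

The forecaster reasoned that the rate would hang on how low the empty orbital of the alkyne would lie and on how well the group on C2 could take up the electron density arriving at that carbon. It thought that the trifluoromethyl group would pull density from C2 through the sigma framework and would be unable to spread it by conjugation. The pentafluorophenyl ring was expected to withdraw through its fluorines as well and to spread the charge at C2 into its pi system by conjugation. The forecaster concluded that this conjugation would outweigh the inductive pull of the trifluoromethyl group, and it concluded that the pentafluorophenyl alkyne would have the lower barrier by a stated margin.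

Barriers are counted from the separated molecules; unless something else is named they are given in electronic energy, in the gas phase, at ωB97M-V/def2-TZVP//B3LYP-D3(BJ)/def2-SVP. The blind forecast that the pentafluorophenyl member would have the lower barrier does not hold: the barrier in electronic energy above the separated molecules at ωB97M-V/def2-TZVP//B3LYP-D3(BJ)/def2-SVP in the gas phase for the pentafluorophenyl member, 22.7 kcal/mol, is higher than that for the trifluoromethyl member, 17.8 kcal/mol. On the size of the gap, the blind forecast of 2.0 kcal/mol for the gap by which the pentafluorophenyl member would lie below the other, both barriers taken in electronic energy above the separated molecules at ωB97M-V/def2-TZVP//B3LYP-D3(BJ)/def2-SVP in the gas phase, came out 6.9 kcal/mol too large. The barrier in electronic energy above the separated molecules at ωB97M-V/def2-TZVP//B3LYP-D3(BJ)/def2-SVP in the gas phase of the pentafluorophenyl member lies 4.9 kcal/mol above that of the trifluoromethyl member.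

What do the two transition states look like? The reacting atoms form a ring of five atoms in each. C2 carries the group. The next bond to ask about is C6-C2, the one that closes on that atom. Bond orders are Wiberg bond orders in the IAO basis, at B3LYP-D3(BJ)/def2-SVP. The two members are about the same in the mean share of their change in bond order that the two forming bonds have made and the share of its change in bond order that C6-C2 has made, all at the transition state.

Attention then moves to O9-C1, the bond at the carbon that bears hydrogen. O9-C1 has made 26% of its change in bond order at the transition state of the trifluoromethyl member, and O9-C1 has made 31% of its change in bond order at the transition state of the pentafluorophenyl member. At the transition state of the pentafluorophenyl member, O9-C1 and C6-C2 are about equally far along.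

How evenly do the two forming bonds change? The calculation has a synchronicity of 0.91 at the transition state of the trifluoromethyl member, beside a synchronicity of 0.96 at the transition state of the pentafluorophenyl member. As for the position on the path, the transition state is early in both members.

The step ends in the ring of `FC(F)(F)C1=COSC1` and its counterpart `Fc1c(F)c(F)c(C2=COSC2)c(F)c1F`. At that end of the step, the reaction energy in electronic energy between the separate, relaxed molecules of the two sides at ωB97M-V/def2-TZVP//B3LYP-D3(BJ)/def2-SVP in the gas phase for the pentafluorophenyl member, -52.4 kcal/mol, is higher than that for the trifluoromethyl member, -60.1 kcal/mol. One comparison remains at the level of the geometries themselves, where the barrier in electronic energy above the separated molecules at B3LYP-D3(BJ)/def2-SVP in the gas phase for the pentafluorophenyl member, 12.1 kcal/mol, is higher than that for the trifluoromethyl member, 7.9 kcal/mol.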